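Seeing `C[C:1]1(C)[CH:9]=[CH:2][C:3](c2ccco2)=[CH:5][S:6]1>>C[C:1](C)=[CH:9]/[CH:2]=[C:3](/c1ccco1)[CH:5]=[S:6]`, the forecaster reasoned that the ring would simply unzip into an open chain. The step drawn here, read from left to right, is a six-electron ring opening of a 2H-thiopyran, in which the bond from sulfur to the saturated ring carbon breaks, to an open-chain thiocarbonyl compound with a cis middle double bond. The reactant ring holds six atoms: S6, C1, C9, C2, C3 and C5. C1 is the saturated ring carbon and bears two methyl groups. C3 bears a furyl ring, and C5 is the ring carbon on the other side of sulfur. Only S6-C1 breaks in the drawing. S6-C5 rises to a double bond, as do C1-C9 and C2-C3, and C9-C2 and C3-C5 each drop to a single bond. The furyl ring is drawn alike on both sides, and the open chain carries a thiocarbonyl group at C5 and a double bond at the dimethyl-bearing carbon C1.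

The forecaster reasoned that the two methyl groups should stabilise the positive or radical-like character developing at C1. It thought that this effect should lower the barrier. It reasoned that the furyl group and the extended conjugation should stabilise the open chain; it judged the thiocarbonyl double bond a weak replacement for the lost carbon-sulfur single bond. The open form was therefore expected to lie uphill of the ring. An uphill step of this kind should have a late transition state with S6-C1 already strongly stretched. The forecaster reasoned that the methyl groups would take something off the barrier and that the uphill energy would add some back.

How high the saddle lies is the first question to settle, and the convention comes with it: unless something else is named, barriers are counted from the reactant at its lowest located minimum and given in electronic energy with zero-point energy, in the gas phase, at ωB97M-V/def2-TZVP//B3LYP-D3(BJ)/def2-SVP. Opening the ring means crossing a barrier of 30.7 kcal/mol in electronic energy with zero-point energy above the reactant at its lowest located minimum at ωB97M-V/def2-TZVP//B3LYP-D3(BJ)/def2-SVP in the gas phase. The blind forecast of 31.0 kcal/mol for the barrier in electronic energy with zero-point energy above the reactant at its lowest located minimum at ωB97M-V/def2-TZVP//B3LYP-D3(BJ)/def2-SVP in the gas phase lies 0.3 kcal/mol over the calculated value and counts as a hit. The two ends of the step are separated by a reaction energy of 19.3 kcal/mol in electronic energy with zero-point energy between the reactant and the product, each at its lowest located minimum at ωB97M-V/def2-TZVP//B3LYP-D3(BJ)/def2-SVP in the gas phase. The path runs in one stage, and the saddle point carries a single imaginary frequency of 224i cm-1.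

The geometry of the breaking bond comes next. Along the path the optimised structures have S6-C1 measuring 1.86 Å at the reactant end of the path and S6-C1 measuring 2.69 Å at the transition state. The forecast of 2.40 Å for S6-C1 is 0.29 Å shorter than the calculated value.

For the bonds around the ring, bond orders are Wiberg bond orders in the IAO basis and charges are IAO charges, at B3LYP-D3(BJ)/def2-SVP. On the sulfur side of the chain the saddle point shows a bond order of 1.60 for S6-C5 at the transition state, beside a bond order of 1.29 for C3-C5. Toward the dimethyl-bearing carbon it shows a bond order of 1.47 for C1-C9, beside a bond order of 1.38 for C9-C2. The middle of the chain has a bond order of 1.38 for C2-C3. The bond that opens the ring carries a bond order of 0.25 for S6-C1, and S6-C1 has covered 78% of the way to its product bond order. The blind forecast that the transition state would be late holds: the transition state is late.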